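`N[C@H:3]1[C:1](=O)[CH2:9][CH2:7]1`

An amino group sits on C3 and a carbonyl oxygen on the adjacent C1 in the step `N[C@H:3]1[C:1](=O)[CH2:9][CH2:7]1>>N[CH:3]=[CH2:7].O=[C:1]=[CH2:9]`. The class of this step gathers steps that start from one molecule, drawn from two public data sets and recomputed alike, in each of which, as here, two carbon-carbon bonds break and two carbon-carbon single bonds become double bonds. For the class it counts which bonds change and which of them share an atom, nothing else in the molecule; no member has more than 10 non-hydrogen atoms.

What is the molecule that starts the step? The reactant, `N[C@@H:3]1[CH2:7][CH2:9][C:1]1=O`, is a cyclobutanone, and its ring of four carbons runs from C1 through C3 and C7 to C9 and closes on C1. C3 is a stereocentre and carries one hydrogen beside the amino group. C7 and C9 are methylene carbons with two hydrogens each.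

Which bonds of that ring are lost? C3-C1 breaks and C9-C7 breaks. These two bonds lie opposite each other in the ring and share no atom, so the one molecule comes apart into two.

What is new in the two products? C3-C7 rises to a double bond in vinylamine, `[CH2:7]=[CH:3]N`, where C3 bears the amino group and one hydrogen and C7 is a methylene end. C9-C1 rises to a double bond in ketene, `[CH2:9]=[C:1]=O`, where C1 bears the oxygen and C9 is a methylene end.

What shape do the reacting atoms take between these two sides? At the saddle point C1, C3, C7 and C9 form a ring of four atoms.

Geometries from B3LYP-D3(BJ)/def2-SVP; on them electronic energies in the gas phase, barriers from the minimum at the reactant end of the path. Between B3LYP-D3(BJ)/def2-SVP and ωB97M-V/def2-TZVP this step's barrier moves by +4.0 kcal/mol: from 52.2 kcal/mol to 56.2 kcal/mol. The 67 steps of its class computed alike show +4.6 kcal/mol in the median for that change, eight of ten between +2.3 kcal/mol and +6.7 kcal/mol: this step lies inside that span. What carries over to a next step computed alike is the barrier at B3LYP-D3(BJ)/def2-SVP plus the class's median, with an allowance of 2.3 kcal/mol, as an estimate of the barrier at ωB97M-V/def2-TZVP: eight of ten or more of the counted steps lay inside. This step's own barriers, 52.2 kcal/mol at B3LYP-D3(BJ)/def2-SVP and 56.2 kcal/mol at ωB97M-V/def2-TZVP, differ by 4.0 kcal/mol; the class's median added gives a sum of 56.8 kcal/mol, 0.6 kcal/mol away: within the allowance. The 67 steps counted include this step.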